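`C[C:4](=O)[O:2]/[CH:7]=[CH:3]\[CH:5]=[N:1]\c1cccc(Cl)c1>>C[C:4](=O)[N:1](c1cccc(Cl)c1)/[CH:5]=[CH:3]\[CH:7]=[O:2]`

`CC(C)/[N:1]=[CH:5]/[CH:3]=[CH:7]\[O:2][C:4](C)=O>>CC(C)[N:1]([C:4](C)=O)/[CH:5]=[CH:3]\[CH:7]=[O:2]`

The two reactions shown share their class: either one, taken from left to right as drawn, is a 1,5-shift of an acyl group from oxygen to nitrogen.

A single group differs between the two structures: N1 bears a 3-chlorophenyl group in the 3-chlorophenyl member and an isopropyl group in the isopropyl member. The left-hand side of each reaction is one molecule, open-chain in its reacting part. Its atoms N1, C5, C3, C7 and O2 form an unbranched sequence, and an acetyl group, with C4 as its carbonyl carbon, is attached to O2, giving an ester. In that sequence N1-C5 and C3-C7 are drawn as double bonds, C5-C3 and C7-O2 as single bonds. The right-hand side is again one molecule, open-chain in its reacting part, with the acetyl group on N1, giving an amide, and with C7 and O2 as an aldehyde at the other end of the sequence. The right-hand side has N1-C4, a bond absent from the left-hand side, and O2-C4 is gone. N1-C5 drops to a single bond, C3-C7 drops to a single bond, C5-C3 rises to a double bond and C7-O2 rises to a double bond. These changes are the same in both members. The varied group stands directly on N1 on both sides, so it sits on an atom whose bonds change. Its point of attachment is a ring carbon in the 3-chlorophenyl member and the central carbon of the isopropyl group in the isopropyl member. The chlorine stands further off, on a ring carbon separated from that point of attachment by one other ring carbon.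

Two reaction energies within 1.0 kcal/mol of each other are too close to call; otherwise the more negative one is named as the lower; only the medium changes; the reaction energies stay electronic and at B3LYP-D3(BJ)/def2-SVP; one definition serves both members: right-hand side less left-hand side, taken between the reactant and the product, each at its lowest located minimum; the same structures, those optimised in the gas phase, are used in both media.

Taken in the gas phase, the reaction energy is -1.5 kcal/mol in the 3-chlorophenyl member's case and -5.3 kcal/mol in the isopropyl member's; the difference comes to 3.8 kcal/mol, and the lower value belongs to the isopropyl member.

In a conductor-like polarizable continuum model of toluene, -3.6 kcal/mol is computed as the reaction energy of the 3-chlorophenyl member, -6.1 kcal/mol as that of the isopropyl member: a difference of 2.5 kcal/mol, and the isopropyl member lies lower.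

Subtracting the 3-chlorophenyl member's reaction energy from the isopropyl member's gives the energy of a formal exchange: the isopropyl member's reaction forwards, the 3-chlorophenyl member's backwards.

The shifts from the gas phase to the conductor-like model of toluene are -2.1 kcal/mol (the 3-chlorophenyl member) and -0.8 kcal/mol (the isopropyl member); the difference reads -3.8 kcal/mol in the gas phase and -2.5 kcal/mol in the conductor-like model of toluene and so changes by 1.3 kcal/mol.

In this class, where 168 pairs of 147 reactions are counted, a reaction energy shifts by 1.0 kcal/mol in the median, a difference by 0.6 kcal/mol (sizes only); eight in ten differences change by 1.2 kcal/mol at most; 107 pairs can be ranked in the gas phase, and in the conductor-like model of toluene the ranking is unchanged in 95, reversed in none and lost, as too close, in 12; this pair is part of that count.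

Looking ahead to the next pair of this class, the difference in the conductor-like model of toluene can be put equal to the one in the gas phase, a rule that is off by 1.2 kcal/mol or less eight times out of ten; the ranking is kept in 95 of 107 ranked pairs; for a single reaction energy the median shift is 1.0 kcal/mol, above the difference's 0.6 kcal/mol yet under two times that; what is measured is the change of medium, not the error of the continuum model.

The rule, applied to this pair, misses by 1.3 kcal/mol, outside the 1.2 kcal/mol allowed; in the gas phase as in the conductor-like model of toluene, the lower reaction energy belongs to the isopropyl member.

How often such an estimate holds was counted on some computed cases of the class; for further cases it may hold less often.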